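We begin with the drawn structures, and we put the whole step on the board: `C([C@@H]1CCCN1C(=O)N(NC([C@H](C)N)=O)C[CH:6]=[CH2:9])(=O)NC(c1ccccc1)c1ccccc1.[O-:7][N+:8]#[C:2]C1CCCCC1>>C1CCC([C:2]2[CH2:9][C@@H:6]([O:7][N:8]=2)CN(C(=O)N2CCC[C@H]2C(NC(c2ccccc2)c2ccccc2)=O)NC(=O)[C@@H](N)C)CC1`. On the left stands the substrate. It has an allyl group on a nitrogen, with C9 as the methylene end of the double bond and C6 as the carbon that carries the rest of the chain. The same molecule holds a pyrrolidine ring, amide groups, a free amine and two phenyl rings. Its partner is the cyclohexyl nitrile oxide, with the cyclohexyl group on C2, then N8 with a formal plus charge and O7 with a formal minus charge. The product carries a new five-membered ring with an oxygen and a nitrogen side by side. C9-C2 is a new bond, and so is C6-O7.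

The drawing shows a cycloaddition of a nitrile oxide to a terminal alkene.

Let us hear the forecaster before we look at any energy. The forecaster had the structures, the changing bonds, the method and what was asked, and no number. The forecaster reasoned that a methylene group would insulate the alkene from the hydrazide nitrogen. It expected the pair to behave much like a simple nitrile oxide and a monosubstituted alkene. The forecaster argued that the linear dipole would have to bend. It also pictured the oxygen of the dipole bound to the amide and amine groups of the flexible substrate, and it assumed further binding from contacts with the phenyl rings. The forecaster reasoned that part of this binding would be given up at the saddle point, and that this would raise the barrier.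

On the lengths, the forecaster expected C9-C2 to be the shorter contact, because C9 would be open to approach and a carbon-carbon bond should gain most from overlap. It expected C6-O7 to be the longer contact, since the substituent on C6 should slow that approach a little.

Now we turn to the calculation. Both energies and geometries were taken from a neural network potential, OrbMol v2. The potential approximates ωB97M-V with def2-TZVPD. A small network taught on related steps at the potential's target DFT level corrected geometries and energies alike. For the energies, values are gas-phase electronic energy, counted from the complex of the two partners.

What is the barrier? This step comes out with a 17.5 kcal/mol barrier. The blind forecast of 17.0 kcal/mol for the barrier lies 0.5 kcal/mol under the calculated value. For the overall change we write down a -44.7 kcal/mol reaction energy, from one end of the path to the other. The start is one located arrangement of the partners, in one conformer, which need not be the lowest.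

In the product, the two new ring bonds give us C9-C2 measuring 1.51 Å at the path's end and C6-O7 measuring 1.45 Å at the end of the path.

A word on terms before we look at the saddle point: bond orders (Wiberg) and charges were taken from GFN2-xTB. The two new contacts show a bond order of 0.28 for C9-C2 at the saddle and a bond order of 0.20 for C6-O7. Inside the partners we find a bond order of 1.68 for C9-C6, a bond order of 2.10 for C2-N8 and a bond order of 1.36 for N8-O7. Between the two molecules, the substrate has given up electron density at the transition state, and the cyclohexyl nitrile oxide has taken up electron density at the saddle point.

Now the carbon-carbon contact, where the calculation gives C9-C2 at 2.15 Å in the transition state. The guess of 2.22 Å for C9-C2 is 0.07 Å longer than the calculated value. The carbon-oxygen contact comes next, with C6-O7 of length 2.28 Å at the saddle point. The guess of 2.42 Å for C6-O7 is 0.14 Å longer than the calculated value.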